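The groups on and next to the reacting atoms can be read from the drawing: `O=[C:3]([CH:6]=[N+:1]=[N-:8])[CH2:7]C1CC1>>[N:8]#[N:1].O=[C:3]=[CH:6][CH2:7]C1CC1`. As drawn, from left to right, this step is a Wolff rearrangement. The reactant is a diazo ketone. Its carbonyl carbon C3 bears the oxygen and two carbon neighbours: the diazo carbon C6, which carries one hydrogen and the N1-N8 unit, and the methylene carbon C7, whose other substituent is a cyclopropyl group. N1 carries the formal positive charge and N8 the formal negative one. On the right stand molecular nitrogen, made up of N1 and N8, and a ketene. The C6-N1 bond breaks, the C7-C3 bond breaks, and the new C7-C6 bond forms: C7 passes from C3 to C6. C3-C6 rises to a double bond, and N1-N8 rises to a triple bond. Nothing was optimised in a solvent model: the gas-phase geometries are kept, and the energy in such a model is computed on them as they are; all barriers rest on electronic energies from B3LYP-D3(BJ)/def2-SVP; the zero of every barrier is the reactant at its lowest located minimum. This step's barrier stands at 42.6 kcal/mol in a conductor-like polarizable continuum model of acetonitrile and at 43.3 kcal/mol in the SMD (solvation model based on density) continuum model of acetonitrile; the shift with the change of model is +0.7 kcal/mol. Among the steps counted for the class, 110 in all, the same change of model shifts the barrier by +0.6 kcal/mol in the median, and by +0.3 kcal/mol to +0.8 kcal/mol in eight of ten; this step is one of the counted; it lies within that span. Turning to a further step of this class, its barrier in the conductor-like model of acetonitrile plus 0.6 kcal/mol stands for the one in the SMD model of acetonitrile; the margin that goes with the estimate is 0.3 kcal/mol (so far does the span reach from its median); such a margin leaves each model's own error aside. Taking this step as the case, 42.6 kcal/mol plus 0.6 kcal/mol is 43.2 kcal/mol, while the SMD model of acetonitrile gives 43.3 kcal/mol, a distance of 0.1 kcal/mol, inside the margin; without the 0.6 kcal/mol of the rule the gap is 0.7 kcal/mol. On the same geometries the more reliable ωB97M-V/def2-TZVP puts this step's gas-phase barrier 10.0 kcal/mol lower than B3LYP-D3(BJ)/def2-SVP does.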